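Six atoms make up the ring in which the bonds change, and the reaction as drawn is `C[C:4]([CH:6]=[CH2:7])=[CH2:1].CN(C)C(=O)C[CH:3]=[O:2]>>CN(C)C(=O)C[C@@H:3]1[CH2:7][CH:6]=[C:4](C)[CH2:1][O:2]1`. Four of the six, C1, C4, C6 and C7, belong to `[CH2:7]=[CH:6][C:4](=[CH2:1])C`, and the other two, C3 and O2, are the aldehyde group of `CN(C)C(=O)C[CH:3]=[O:2]`. The step drawn here, read from left to right, is a hetero-Diels-Alder reaction of a diene with a heterodienophile. Two bonds form: C7-C3 forms between two carbons, and C1-O2 forms between carbon and oxygen. Inside the ring, C3-O2 drops to a single bond, C7-C6 and C4-C1 each drop to a single bond, and C6-C4 rises to a double bond. The product is `C[C:4]1=[CH:6][CH2:7][C@@H:3](CC(=O)N(C)C)[O:2][CH2:1]1`, a six-membered ring holding one oxygen; C3 carries the chain with the dimethylamide group, and C4 keeps its methyl group. The transition state on this path is exo.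

A synthetic chemist wants one number for a step like this, yet one saddle point can be quoted as several barriers. How high is this saddle point? What does each new term in the energy do to that height, and in which direction?

For a start, here the level is ωB97M-V/def2-TZVP//B3LYP-D3(BJ)/def2-SVP in the gas phase, energies are told in electronic energy and a barrier is measured from the separated molecules, save where something else is named. The exo saddle point has a barrier that comes to 25.1 kcal/mol in electronic energy above the separated molecules at ωB97M-V/def2-TZVP//B3LYP-D3(BJ)/def2-SVP in the gas phase. Zero-point energy is the next term, and with it the step has a barrier that comes to 27.0 kcal/mol in electronic energy with zero-point energy above the separated molecules at ωB97M-V/def2-TZVP//B3LYP-D3(BJ)/def2-SVP in the gas phase. Going on to enthalpy, the step shows a barrier that comes to 26.1 kcal/mol in enthalpy above the separated molecules at ωB97M-V/def2-TZVP//B3LYP-D3(BJ)/def2-SVP in the gas phase. The next kind is free energy, where the calculation gives a barrier that comes to 40.2 kcal/mol in free energy (harmonic, 1 atm) above the separated molecules at ωB97M-V/def2-TZVP//B3LYP-D3(BJ)/def2-SVP in the gas phase.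

The low modes can be handled in another way. The treatment after Grimme gives each vibration an entropy lying between that of a harmonic oscillator and that of a free rotor, closer to the rotor the softer the vibration, while zero-point energy and enthalpy stay harmonic. With that treatment the step has a barrier that comes to 41.0 kcal/mol in free energy (low modes after Grimme, 1 atm) above the separated molecules at ωB97M-V/def2-TZVP//B3LYP-D3(BJ)/def2-SVP in the gas phase.

The standard state is the last setting to change. With harmonic vibrations the calculation arrives at a barrier that comes to 38.3 kcal/mol in free energy (harmonic, 1 M) above the separated molecules at ωB97M-V/def2-TZVP//B3LYP-D3(BJ)/def2-SVP in the gas phase. With the Grimme treatment the step carries a barrier that comes to 39.1 kcal/mol in free energy (low modes after Grimme, 1 M) above the separated molecules at ωB97M-V/def2-TZVP//B3LYP-D3(BJ)/def2-SVP in the gas phase.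

That leaves the question of where the step leads, with the ring closed and the product at the end of the path. The step has a -23.1 kcal/mol reaction energy in electronic energy between the minima at the two ends of the path at B3LYP-D3(BJ)/def2-SVP in the gas phase. The same step has a -24.7 kcal/mol reaction energy in electronic energy between the minima at the two ends of the path at ωB97M-V/def2-TZVP//B3LYP-D3(BJ)/def2-SVP in the gas phase.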